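`C/[N+:9]([CH2-:5])=[CH:4]/C.C[Se][CH:1]=[CH2:3]`

Let us begin with the partner common to all six members, `C/[N+:9]([CH2-:5])=[CH:4]/C`. N9 carries a methyl group, C4 carries a methyl group and one hydrogen, and C5 is a bare methylene end. As drawn, N9 bears a formal plus and C5 a formal minus. Beside it we write an alkene with one group on C1 and two hydrogens on C3, here the methylseleno member, `C[Se][CH:1]=[CH2:3]`. The whole step as we draw it is `C/[N+:9]([CH2-:5])=[CH:4]/C.C[Se][CH:1]=[CH2:3]>>C[Se][C@@H:1]1[C@@H:4](C)[N:9](C)[CH2:5][CH2:3]1`.

Let us read that drawing slowly. Two bonds form, C4-C1 and C5-C3. C4-N9 drops to a single bond, and C1-C3 drops to a single bond. Going round the new ring we pass N9, C5, C3, C1 and C4, five atoms, and the formal charges of the drawing are gone. The methyl groups stay on N9 and C4, and the varied group stays on C1, which is bonded to both C3 and C4 in the product.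

That varied group is the one thing we change, and it sits directly on a reacting atom. We write the other five alkenes underneath: `[CH2:3]=[CH:1]CC#N` for cyanomethyl, `[CH2:3]=[CH:1]C` for methyl, `[CH2:3]=[CH:1]OC(C)=O` for acetoxy, `[CH2:3]=[CH:1]OC` for methoxy and `[CH2:3]=[CH:1]C(F)(F)F` for trifluoromethyl. Now we sort them by the atom bonded to C1. The methyl, cyanomethyl and trifluoromethyl groups attach through carbon, the acetoxy and methoxy groups through oxygen, and the methylseleno group through selenium. In the cyanomethyl member a methylene stands between C1 and the cyano group. In the acetoxy member the oxygen on C1 also bears a carbonyl group, and in the trifluoromethyl member three fluorines sit on the carbon bonded to C1.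

What would one expect from these drawings alone? The forecaster reasoned that the nitrogen partner carries only methyl groups and would donate into the empty orbital of the alkene. The barrier should fall as the group on C1 pulls density out of the double bond, and it should rise as the group pushes density in. The forecaster reasoned that the trifluoromethyl group would withdraw the most and would give the lowest barrier. The forecaster thought that the methylseleno member would come next, because the group should accept density into its low-lying empty orbitals. The acetoxy member should stand in the middle, because its carbonyl should drain the oxygen on C1. The forecaster reasoned that the cyano group would act only inductively from one carbon removed, and that the cyanomethyl member would come after the acetoxy member. The plain methyl group should donate weakly and give the next barrier up. The forecaster reasoned that the methoxy group would donate the most and would give the highest barrier.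

Time to bring in the calculation. For the energies that come now, energies are given in electronic energy at ωB97M-V/def2-TZVP//B3LYP-D3(BJ)/def2-SVP in the gas phase and a barrier is counted from the separated molecules, unless something else is named.

We start with the whole step, from the separate molecules to the finished ring. In rising order of the reaction energy in electronic energy between the separate, relaxed molecules of the two sides at ωB97M-V/def2-TZVP//B3LYP-D3(BJ)/def2-SVP in the gas phase: the trifluoromethyl member, -76.5 kcal/mol; the cyanomethyl member, -73.5 kcal/mol; the methylseleno member, -71.7 kcal/mol, and the methyl member, -71.4 kcal/mol, and the acetoxy member, -71.3 kcal/mol, about the same; the methoxy member, -68.4 kcal/mol.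

With those values on the board, across the series the barrier in electronic energy above the separated molecules at ωB97M-V/def2-TZVP//B3LYP-D3(BJ)/def2-SVP in the gas phase goes up as the reaction energy in electronic energy between the separate, relaxed molecules of the two sides at ωB97M-V/def2-TZVP//B3LYP-D3(BJ)/def2-SVP in the gas phase goes up. A line through the 6 members gives the barrier in electronic energy above the separated molecules at ωB97M-V/def2-TZVP//B3LYP-D3(BJ)/def2-SVP in the gas phase a slope of 1.2 kcal/mol per kcal/mol against the reaction energy in electronic energy between the separate, relaxed molecules of the two sides at ωB97M-V/def2-TZVP//B3LYP-D3(BJ)/def2-SVP in the gas phase, with r squared 0.83 and a scatter of 1.3 kcal/mol. As a test of that line, a line against the reaction energy in electronic energy between the separate, relaxed molecules of the two sides at ωB97M-V/def2-TZVP//B3LYP-D3(BJ)/def2-SVP in the gas phase that was fitted without the trifluoromethyl member puts the barrier in electronic energy above the separated molecules at ωB97M-V/def2-TZVP//B3LYP-D3(BJ)/def2-SVP in the gas phase of that member at -5.9 kcal/mol, which came out 1.0 kcal/mol too low.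

Now we write up the barriers themselves. The blind forecast that the barriers would rise in the order the trifluoromethyl member, the methylseleno member, the acetoxy member, the cyanomethyl member, the methyl member and the methoxy member holds as far as the calculation tells them apart: in rising order of the barrier in electronic energy above the separated molecules at ωB97M-V/def2-TZVP//B3LYP-D3(BJ)/def2-SVP in the gas phase: the trifluoromethyl member, -5.0 kcal/mol; the cyanomethyl member, -1.6 kcal/mol, and the methylseleno member, -1.3 kcal/mol, and the acetoxy member, -0.8 kcal/mol, about the same; the methyl member, 2.9 kcal/mol; the methoxy member, 4.6 kcal/mol. On the board that leaves us with a range of 9.6 kcal/mol between the lowest and the highest value of the barrier in electronic energy above the separated molecules at ωB97M-V/def2-TZVP//B3LYP-D3(BJ)/def2-SVP in the gas phase in the series.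

Does the reaction energy go along with the barrier here?

Among the six members, in every pair that differs in both, the lower barrier in electronic energy above the separated molecules at ωB97M-V/def2-TZVP//B3LYP-D3(BJ)/def2-SVP in the gas phase goes with the lower reaction energy between the separate, relaxed molecules of the two sides; in two further pairs the barrier differs though the reaction energy does not.

Turning to the electrons and the bonds at the transition state, the charges are IAO charges and the bond orders are of Wiberg's kind, in the IAO basis, at B3LYP-D3(BJ)/def2-SVP. The transition state is early in all six members. Let us take two members and look at the pair of new bonds in each. C4-C1 has made 15% of its change in bond order at the transition state of the trifluoromethyl member, and C5-C3 has made 19% of its change in bond order. In the calculation's terms, at the transition state of the trifluoromethyl member, C5-C3 and C4-C1 are about equally far along. We set the methoxy member beside it: C4-C1 has made 26% of its change in bond order at the transition state of the methoxy member, and C5-C3 has made 28% of its change in bond order. For that pair, C5-C3 and C4-C1 are about equally far along at the transition state of the methoxy member.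

Next we look at the carbon that carries the varied group. In rising order of the charge on C1 at the transition state: the methylseleno member, -0.31 e; the trifluoromethyl member, -0.25 e; the cyanomethyl member, -0.18 e; the methyl member, -0.15 e; the acetoxy member, 0.00 e, and the methoxy member, 0.02 e, about the same.

Does the charge on C1 go along with the barrier?

Among the six members, in nine of the eleven pairs that differ in both, the lower barrier in electronic energy above the separated molecules at ωB97M-V/def2-TZVP//B3LYP-D3(BJ)/def2-SVP in the gas phase goes with the more negative charge on C1 at the transition state, in the other two with the more positive; in one further pair the barrier differs though that charge does not.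

Now we move to the other alkene carbon, C3. The calculation finds -0.29 e on C3 at the transition state of the trifluoromethyl member, -0.30 e on C3 at the transition state of the methylseleno member and -0.32 e on C3 at the transition state of the cyanomethyl member. Beside these we write -0.33 e on C3 at the transition state of the methyl member, -0.35 e on C3 at the transition state of the acetoxy member and -0.37 e on C3 at the transition state of the methoxy member.

Does the charge on C3 go along with the barrier?

Among the six members, in every pair that differs in both, the lower barrier in electronic energy above the separated molecules at ωB97M-V/def2-TZVP//B3LYP-D3(BJ)/def2-SVP in the gas phase goes with the less negative charge on C3 at the transition state; in four further pairs the barrier differs though that charge does not.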